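Read the groups around the reacting atoms straight off the drawing: `COc1ccc([C:1]2=[C:3](C)[CH2:5][S:4](=O)(=O)[CH2:9]2)cc1>>COc1ccc([C:1]([C:3](C)=[CH2:5])=[CH2:9])cc1.O=[S:4]=O`. As drawn, from left to right, this step is a cheletropic loss of sulfur dioxide from a 3-sulfolene to a diene.

The starting molecule is a five-membered ring of four carbons and one sulfur. S4 carries two doubly bonded oxygens and is joined to two methylene carbons, C5 and C9. Each of these two carbons carries two hydrogens. C5 is bonded to C3, and C9 is bonded to C1. C1 and C3 are the two ring carbons joined by the double bond, and both are substituted. C1 carries an aryl ring with a methoxy group para to the point of attachment. C3 carries a methyl group. The two ends of the ring double bond therefore bear different groups, and the two methylene carbons on sulfur differ by the neighbour each one has: C9 stands next to the aryl-bearing carbon, C5 next to the methyl-bearing carbon.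

Two bonds break, and they are the two that hold sulfur in the ring: C5-S4 breaks and C9-S4 breaks. S4 leaves with both of its oxygens as `O=S=O`. Three carbon-carbon bonds change their order. C5-C3 rises to a double bond. C1-C9 rises to a double bond. C3-C1 drops to a single bond. The aryl ring, its methoxy group and the methyl group have no bond that changes. The five-membered ring is gone in the open-chain diene `[CH2:5]=[C:3](C)[C:1](=[CH2:9])c1ccc(OC)cc1`, where C3 bears a new methylene end, C5, and C1 bears a new methylene end, C9.

Barriers from the reactant at its lowest located minimum, in electronic energy, in the gas phase, on geometries optimised at B3LYP-D3(BJ)/def2-SVP. This step's barrier is 33.6 kcal/mol at M06-2X/def2-TZVP and 35.4 kcal/mol at ωB97M-V/def2-TZVP: it moves by +1.8 kcal/mol. Its class, 477 steps computed alike, has a median of +2.1 kcal/mol for that change, with eight of ten from +1.7 kcal/mol to +2.7 kcal/mol: this step lies inside that span. In eight of ten or more of these steps the class's median, added to the barrier at M06-2X/def2-TZVP, gave the barrier at ωB97M-V/def2-TZVP to within 0.6 kcal/mol: on a next step of the class computed alike allow for that much. Held against this step: the sum, 35.7 kcal/mol, lies 0.3 kcal/mol from the barrier at ωB97M-V/def2-TZVP, 35.4 kcal/mol: inside the allowance.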